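Two bonds are on our board in `CCC[C:3]#[C:7][CH2:5][O:2][S:4]c1ccccc1>>CCC[C:3](=[C:7]=[CH2:5])[S@@:4](c1ccccc1)=[O:2]`: C3-S4 forms and C5-O2 breaks. As drawn, from left to right, this step is a [2,3]-sigmatropic rearrangement of a propargylic sulfenate to an allenyl sulfoxide. Let us read the rest off the drawing, one bond at a time. C7-C5 rises to a double bond, and O2-S4 rises to a double bond. C3-C7 is a triple bond on the left and a double bond on the right. The propyl chain stays on C3, and the phenyl ring stays on S4.

We have one saddle point for this step, and at it the reacting atoms C3, C7, C5, O2 and S4 form a ring of five atoms. The saddle point and the minima on both sides are optimised at B3LYP-D3(BJ)/def2-SVP in the gas phase. Every other level on our list is a single point on those geometries. So we have three questions for the board. How high is the barrier? Where does the product lie against the reactant? And how far do those two numbers differ from level to level?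

Unless something else is named, an energy here is an electronic energy at B3LYP-D3(BJ)/def2-SVP in the gas phase and a barrier is counted from the reactant at its lowest located minimum. We begin with the geometry's own level, where the calculation gives a 23.9 kcal/mol barrier at B3LYP-D3(BJ)/def2-SVP in the gas phase, in electronic energy, above the reactant at its lowest located minimum. For the two ends of the step we note a reaction energy of 8.6 kcal/mol at B3LYP-D3(BJ)/def2-SVP in the gas phase, in electronic energy, between the reactant and the product, each at its lowest located minimum.

We now take one functional after another, and within each the basis sets in turn. We keep the same functional and change the basis set. The saddle point now stands at a 17.3 kcal/mol barrier at B3LYP-D3(BJ)/def2-TZVP//B3LYP-D3(BJ)/def2-SVP in the gas phase, in electronic energy, above the reactant at its lowest located minimum. Going from B3LYP-D3(BJ)/def2-SVP to B3LYP-D3(BJ)/def2-TZVP//B3LYP-D3(BJ)/def2-SVP, in electronic energy in the gas phase, lowers the barrier, counted from the reactant at its lowest located minimum, by 6.6 kcal/mol. The two ends of the step come out with a reaction energy of -3.0 kcal/mol at B3LYP-D3(BJ)/def2-TZVP//B3LYP-D3(BJ)/def2-SVP in the gas phase, in electronic energy, between the reactant and the product, each at its lowest located minimum.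

Now a second functional, with that same basis set. On the board goes a 19.3 kcal/mol barrier at PBE0-D3(BJ)/def2-TZVP//B3LYP-D3(BJ)/def2-SVP in the gas phase, in electronic energy, above the reactant at its lowest located minimum. Going from B3LYP-D3(BJ)/def2-SVP to PBE0-D3(BJ)/def2-TZVP//B3LYP-D3(BJ)/def2-SVP, in electronic energy in the gas phase, lowers the barrier, counted from the reactant at its lowest located minimum, by 4.6 kcal/mol. Beside it we write a reaction energy of -3.8 kcal/mol at PBE0-D3(BJ)/def2-TZVP//B3LYP-D3(BJ)/def2-SVP in the gas phase, in electronic energy, between the reactant and the product, each at its lowest located minimum.

The third functional comes with three basis sets on our list. The first entry is a 32.2 kcal/mol barrier at M06-2X/6-31G(d)//B3LYP-D3(BJ)/def2-SVP in the gas phase, in electronic energy, above the reactant at its lowest located minimum. Going from B3LYP-D3(BJ)/def2-SVP to M06-2X/6-31G(d)//B3LYP-D3(BJ)/def2-SVP, in electronic energy in the gas phase, raises the barrier, counted from the reactant at its lowest located minimum, by 8.3 kcal/mol. With it goes a reaction energy of 11.5 kcal/mol at M06-2X/6-31G(d)//B3LYP-D3(BJ)/def2-SVP in the gas phase, in electronic energy, between the reactant and the product, each at its lowest located minimum.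

The second entry is a 31.2 kcal/mol barrier at M06-2X/6-311+G(d,p)//B3LYP-D3(BJ)/def2-SVP in the gas phase, in electronic energy, above the reactant at its lowest located minimum. Going from B3LYP-D3(BJ)/def2-SVP to M06-2X/6-311+G(d,p)//B3LYP-D3(BJ)/def2-SVP, in electronic energy in the gas phase, raises the barrier, counted from the reactant at its lowest located minimum, by 7.3 kcal/mol. The computed value for the two ends is a reaction energy of 11.1 kcal/mol at M06-2X/6-311+G(d,p)//B3LYP-D3(BJ)/def2-SVP in the gas phase, in electronic energy, between the reactant and the product, each at its lowest located minimum.

The third entry is a 27.9 kcal/mol barrier at M06-2X/def2-TZVP//B3LYP-D3(BJ)/def2-SVP in the gas phase, in electronic energy, above the reactant at its lowest located minimum. Going from B3LYP-D3(BJ)/def2-SVP to M06-2X/def2-TZVP//B3LYP-D3(BJ)/def2-SVP, in electronic energy in the gas phase, raises the barrier, counted from the reactant at its lowest located minimum, by 4.0 kcal/mol. The last line on the board is a reaction energy of 3.8 kcal/mol at M06-2X/def2-TZVP//B3LYP-D3(BJ)/def2-SVP in the gas phase, in electronic energy, between the reactant and the product, each at its lowest located minimum. By experiment this kind of rearrangement runs downhill, even where a calculation makes it uphill: in solution, propargylic sulfenates as a rule turn wholly into the allenyl sulfoxides.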